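`CC(=O)O/[CH:3]=[CH:5]/[CH:8]=[CH2:4].C[C:6](c1ccco1)=[S:2]>>CC(=O)O[C@H:3]1[CH:5]=[CH:8][CH2:4][C@:6](C)(c2ccco2)[S:2]1`

`CC(=O)O/[CH:3]=[CH:5]/[CH:8]=[CH2:4].C[C:6](c1ccccc1)=[S:2]>>CC(=O)O[C@H:3]1[CH:5]=[CH:8][CH2:4][C@:6](C)(c2ccccc2)[S:2]1`

One class holds both reactions shown: taken from left to right as drawn, either one is a hetero-Diels-Alder reaction of a diene with a thiocarbonyl compound.

Shared by the 2-furyl member and the phenyl member: the diene `CC(=O)O/[CH:3]=[CH:5]/[CH:8]=[CH2:4]` on the left-hand side, a four-carbon chain C3, C5, C8, C4 with its double bonds at C5-C3 and C4-C8, an acetate oxygen on C3 and a bare methylene end at C4. Its partner on that side is a thioketone, with a carbon-sulfur double bond between C6 and S2 and a methyl group on C6: `C[C:6](c1ccco1)=[S:2]` in the 2-furyl member, `C[C:6](c1ccccc1)=[S:2]` in the phenyl member.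

Right-hand side, each time one molecule, a six-membered ring of S2, C3, C5, C8, C4 and C6: `CC(=O)O[C@H:3]1[CH:5]=[CH:8][CH2:4][C@:6](C)(c2ccco2)[S:2]1` in the 2-furyl member, `CC(=O)O[C@H:3]1[CH:5]=[CH:8][CH2:4][C@:6](C)(c2ccccc2)[S:2]1` in the phenyl member.

New on the right: C4-C6 forms and C3-S2 forms. No bond is lost outright. C5-C3 drops to a single bond, C4-C8 drops to a single bond, C6-S2 drops to a single bond, and C8-C5 rises to a double bond.

The one group that changes is the substituent on C6: a 2-furyl group in the 2-furyl member, a phenyl group in the phenyl member. The 2-furyl group is a five-membered ring with one oxygen, joined to C6 through the carbon next to that oxygen; the phenyl group is a six-membered carbon ring. Note its place on each side: directly on an atom whose bonds change. On the left that atom is the thiocarbonyl carbon C6, double-bonded to S2; on the right it is the ring carbon C6, bonded to S2 and C4.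

The four numbers rest on the structures optimised at B3LYP-D3(BJ)/def2-SVP, on which the harmonic frequencies are computed at the same level; right-hand side less left-hand side, taken between the separate, relaxed molecules of the two sides: that is either member's reaction energy; lower means more negative or less positive, and a lower member is named only where the two differ by more than 1.0 kcal/mol; what is compared throughout is the reaction energy at B3LYP-D3(BJ)/def2-SVP in the gas phase; a molecule's zero-point-corrected energy takes in, beside the electronic energy, the energy that its harmonic vibrations keep at absolute zero.

In electronic energy, -28.4 kcal/mol is computed as the reaction energy of the 2-furyl member, -31.8 kcal/mol as that of the phenyl member, so that the phenyl member lies 3.4 kcal/mol lower.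

In the zero-point-corrected energy the reaction energy of the 2-furyl member is -24.4 kcal/mol and that of the phenyl member -27.7 kcal/mol; the phenyl member's reaction energy is the lower of the two, by 3.3 kcal/mol.

The phenyl member's reaction energy less the 2-furyl member's equals the energy of an exchange on paper, in which the phenyl member's reaction runs forwards and the 2-furyl member's backwards.

The 2-furyl member's reaction energy shifts by +4.0 kcal/mol between electronic energy and the zero-point-corrected energy; the phenyl member's shifts by +4.1 kcal/mol: the difference goes from -3.4 kcal/mol to -3.3 kcal/mol, a change of 0.1 kcal/mol.

For this class the count runs over 32 pairs, which draw on 54 reactions: one reaction energy shifts by 3.8 kcal/mol and a pair's difference by 0.2 kcal/mol (median sizes); in eight pairs out of ten the difference changes by 0.4 kcal/mol at most; a lower member is named in electronic energy in 26 pairs; in the zero-point-corrected energy that member stays lower in 26, gives way in none, and the call is too close in none; the pairs counted for the class include this pair.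

If a pair is a new one of this class, estimate the difference in the zero-point-corrected energy by the one in electronic energy; eight times out of ten the two lie within 0.4 kcal/mol; the lower member stays the lower in 26 of 26 pairs that can be ranked; one reaction energy alone shifts by 3.8 kcal/mol in the median, at least double the 0.2 kcal/mol of a difference; agreement between the two settings is counted; the accuracy of the harmonic treatment is a separate matter.

In this pair the difference changes by 0.1 kcal/mol, within the rule's 0.4 kcal/mol; the phenyl member stays the lower member, in electronic energy and in the zero-point-corrected energy.

How often such an estimate holds was counted on some computed cases of the class; for further cases it may hold less often.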